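`C1COC([S@@+:9]([CH2-:6])[CH2:8][CH3:5])O1`

H5-C6, H5-C5 and C8-S9 are the bonds to be made and broken in `C1COC([S@@+:9]([CH2-:6])[CH2:8][CH3:5])O1>>C1COC([S:9][CH3:6])O1.[CH2:8]=[CH2:5]`.

The step drawn here, read from left to right, is an alpha',beta elimination of a free sulfonium ylide over five centres, the ylide carbon taking the beta hydrogen, giving an alkene and a sulfide.

In the reactant, S9 carries the formal positive charge and bears three carbons: the methylene carbon C6 with the formal negative charge, the ethyl carbon C8, and a carbon of a five-membered ring built from three carbons and two oxygens. That ring carbon stands between the two oxygens and bears one hydrogen. S9 is a stereocentre as drawn. C5 is the methyl end of the ethyl group, and H5 is one of its three hydrogens. H5 passes from C5 to C6, which becomes the methyl group of the sulfide. C8-S9 breaks, and C5-C8 rises to a double bond, giving ethene. In the neutral sulfide, S9 is bonded to C6 and the ring carbon.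

Nothing was optimised in a solvent model: the gas-phase geometries are kept, and the energy in such a model is computed on them as they are; as its zero a barrier has the reactant at its lowest located minimum; one level serves throughout, B3LYP-D3(BJ)/def2-SVP, and the energies are electronic. This step has a barrier of 12.9 kcal/mol in the gas phase and one of 12.8 kcal/mol in a conductor-like polarizable continuum model of acetonitrile: the change of medium shifts the barrier by -0.1 kcal/mol. In the class as counted, 62 steps, the median shift of the barrier is +1.2 kcal/mol; eight of ten lie between +0.3 kcal/mol and +2.2 kcal/mol; this step is one of the counted; it lies below that span. When a further step of the class is taken up, the class's rule gives that step's barrier in the conductor-like model of acetonitrile as the one in the gas phase plus 1.2 kcal/mol, in most cases within 1.0 kcal/mol (so far does the span reach from its median); no error of a continuum model is in that margin, only the spread of the shift; at 1.0 kcal/mol the margin is over half of the median's 1.2 kcal/mol: the rule says which way the barrier shifts rather than how far. For the step at hand, 12.9 kcal/mol plus 1.2 kcal/mol gives 14.1 kcal/mol; computed in the conductor-like model of acetonitrile, the barrier is 12.8 kcal/mol, a distance of 1.3 kcal/mol, outside the margin; without the 1.2 kcal/mol of the rule the gap is 0.1 kcal/mol, the smaller of the two: here the 1.2 kcal/mol takes the estimate further off.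

How often such an estimate holds was counted on some computed cases of the class; for further cases it may hold less often.

On the same geometries the more reliable ωB97M-V/def2-TZVP gives this step a gas-phase barrier of 20.8 kcal/mol.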